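`Fc1cccc(-c2no[c:3]([C@@H:8]3C[CH2:7][N:5]3[C:4]([c:1]3ccccc3F)=[O:2])[n:6]2)c1`

We begin with what stays the same on both sides of the step: every bond survives, the four-membered ring keeps N5, C7 and C8, the oxadiazole stays on C8, and the fluorophenyl ring stays on C4. Here is the molecule on the board: `Fc1cccc(-c2no[c:3]([C@@H:8]3C[CH2:7][N:5]3[C:4]([c:1]3ccccc3F)=[O:2])[n:6]2)c1`. We put a finger on C4-N5, the bond joining the carbonyl carbon C4 to the ring nitrogen N5. The step is a turn around the carbon-nitrogen bond in a tertiary amide. At one end of that axis we see O2 and C1, and at the other end we see C7 and C8. Both geometries and energies were taken from the neural network potential OrbMol v2.

The forecaster saw the drawing, the type of step and a note on the start, and no number. It reasoned that turning the axis broke the overlap of the lone pair on N5 with the carbonyl, and it took a plain dialkyl amide as its reference before marking the price down. It judged that the four-membered ring already bent N5 out of plane and weakened its donation, and that the electron-poor heteroaryl ring on C8 drained N5 further. It saw the aryl ring on C4 competing for the carbonyl, only in part while the ortho fluorine held it out of the amide plane, and better at the saddle point, which helped the saddle a little. It placed the substituted carbon C8 on the oxygen side, away from the aryl group, with the methylene C7 facing that group, and it judged the pinned-back ring to keep that clash mild, leaving the start the lower or equal rotamer with little ground-state relief. For the axis it pictured an essentially single bond at the saddle point, with the nitrogen pyramidal and the bond stretched well past its starting length.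

Now we draw three frames on the board and follow C7 and C8 first, the two ring neighbours of N5. The side of O2 is held by C8 at the start and by C7 at the end. The torsion angle O2-C4-N5-C7 passes from about 150° through 55° at the saddle to about -15°. At the start the torsion O2-C4-N5-C8 is about 10°, at the transition state -50°, at the end about -145°. At the saddle point C8 and C7 straddle the carbonyl plane and lean toward O2. Next we turn to the bond itself and the atom at its end. C4-N5 goes from 1.35 Å through 1.44 Å at the transition state to 1.36 Å. The angle sum at N5 moves from 352° through about 325° in the transition state to 346°. At the start C4-O2 is 1.22 Å, at the transition state 1.21 Å, at the end 1.21 Å. We look past the axis now. A turn about C4-C1 comes with the motion. C8-C3 turns as well on the way, and the torsion N5-C8-C3-N6 is about -25° at the start, 33° at the saddle point and about 115° at the end.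

Energy comes last on the board. Counting starts at the starting minimum, in gas-phase electronic energy, save where noted. Our path climbs over a barrier of 14.0 kcal/mol in electronic energy. The path began from one initial conformer. The same saddle point also carries 14.4 kcal/mol as the free energy of activation at 298 K and one atmosphere (Grimme's treatment of low modes). We write that value in its own column. OrbMol v2 mimics ωB97M-V/def2-TZVPD. Now we set the two ends of the path side by side. The end lies at -0.9 kcal/mol in electronic energy against the start, which counts as level. In free energy at 298 K, the end minus the start is -0.2 kcal/mol. Only one of the two paths over the top was calculated. Finally we hold the forecast against the board. On the barrier in electronic energy the forecaster offered 13.5 kcal/mol, which is 0.5 kcal/mol too low. For the axis at the transition state the guess, 1.44 Å, equals what was computed.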